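Let us stand at the board and look at what is drawn. In `Br[C:8]([CH:5]=[CH2:6])=[CH2:9]` the bromine sits on C8, and C8 also carries the methylene end C9 and the vinyl arm C5-C6. In `C1COC([CH:1]=[O:2])O1` the aldehyde carbon C1, double-bonded to O2, carries a five-membered ring with two oxygens. We write the whole change as `Br[C:8]([CH:5]=[CH2:6])=[CH2:9].C1COC([CH:1]=[O:2])O1>>Br[C:8]1=[CH:5][CH2:6][O:2][C@@H:1](C2OCCO2)[CH2:9]1`.

As drawn, from left to right, this step is a hetero-Diels-Alder reaction of a diene with a heterodienophile.

We can read the bonds straight off the drawing. Two bonds form, C9-C1 and C6-O2, and a six-membered ring closes. C8-C5 rises to a double bond, while C9-C8, C5-C6 and C1-O2 each drop to a single bond.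

How hard should this be? One would expect the two oxygens of that ring to make the carbonyl more electrophilic than a plain aldehyde, though with no conjugated acceptor the help should stay limited. The forecaster reasoned that no catalyst or acid is present, and it expected the climb to exceed that of a well-activated all-carbon case. For the overall change the forecaster reasoned that trading two pi bonds for two new single bonds should release energy. The forecaster expected a smaller release than in an all-carbon case since the strong carbonyl pi bond would be lost and the diene would pay a conformational cost.

Now we turn to the calculation. What follows is electronic energy at ωB97M-V/def2-TZVP on geometries from B3LYP-D3(BJ)/def2-SVP in the gas phase, with each barrier counted from the separated molecules, wherever nothing else is named. The step faces a barrier that comes to 18.8 kcal/mol above the separated molecules, in electronic energy at ωB97M-V/def2-TZVP//B3LYP-D3(BJ)/def2-SVP in the gas phase. The blind forecast of 27.0 kcal/mol for the barrier in electronic energy above the separated molecules at ωB97M-V/def2-TZVP//B3LYP-D3(BJ)/def2-SVP in the gas phase proved 8.2 kcal/mol too high.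

Let us walk along the kinds of energy, one rung at a time. The first rung is a barrier that comes to 20.9 kcal/mol above the separated molecules, in electronic energy with zero-point energy at ωB97M-V/def2-TZVP//B3LYP-D3(BJ)/def2-SVP in the gas phase. The second is a barrier that comes to 20.1 kcal/mol above the separated molecules, in enthalpy at ωB97M-V/def2-TZVP//B3LYP-D3(BJ)/def2-SVP in the gas phase. The free energy of activation is the difference in Gibbs energy between the transition state and its starting point, the quantity that enters a rate constant. Here we write down a barrier that comes to 34.4 kcal/mol above the separated molecules, in free energy (harmonic, 1 atm) at ωB97M-V/def2-TZVP//B3LYP-D3(BJ)/def2-SVP in the gas phase. The low modes come next, with a barrier that comes to 35.1 kcal/mol above the separated molecules, in free energy (low modes after Grimme, 1 atm) at ωB97M-V/def2-TZVP//B3LYP-D3(BJ)/def2-SVP in the gas phase. The standard state is the last rung, and there we have a barrier that comes to 32.5 kcal/mol above the separated molecules, in free energy (harmonic, 1 M) at ωB97M-V/def2-TZVP//B3LYP-D3(BJ)/def2-SVP in the gas phase. Beside it we put a barrier that comes to 33.2 kcal/mol above the separated molecules, in free energy (low modes after Grimme, 1 M) at ωB97M-V/def2-TZVP//B3LYP-D3(BJ)/def2-SVP in the gas phase.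

Every count so far starts from the separated molecules. The two partners can also form a complex, the minimum at the reactant end of the path. From that minimum the step has a barrier that comes to 21.8 kcal/mol above the complex of the two partners, in electronic energy at ωB97M-V/def2-TZVP//B3LYP-D3(BJ)/def2-SVP in the gas phase. The same minimum gives a barrier that comes to 25.0 kcal/mol above the complex of the two partners, in free energy (low modes after Grimme, 1 M) at ωB97M-V/def2-TZVP//B3LYP-D3(BJ)/def2-SVP in the gas phase. Counted from the complex of the two partners the barrier in electronic energy at B3LYP-D3(BJ)/def2-SVP in the gas phase is 5.1 kcal/mol higher than counted from the separated molecules. One caution: in a basis of this size each partner borrows the other's basis functions once the two are close, which lowers the complex and the transition state by a few kcal/mol against the separated molecules (basis-set superposition).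

Where does the step lead? The path spans a reaction energy of -25.8 kcal/mol between the minima at the two ends of the path, in electronic energy at ωB97M-V/def2-TZVP//B3LYP-D3(BJ)/def2-SVP in the gas phase. The geometry method gives a reaction energy of -24.6 kcal/mol between the minima at the two ends of the path, in electronic energy at B3LYP-D3(BJ)/def2-SVP in the gas phase. The free molecules show a reaction energy of -33.7 kcal/mol between the separate, relaxed molecules of the two sides, in electronic energy at ωB97M-V/def2-TZVP//B3LYP-D3(BJ)/def2-SVP in the gas phase. The blind forecast of -20.0 kcal/mol for the reaction energy in electronic energy between the separate, relaxed molecules of the two sides at ωB97M-V/def2-TZVP//B3LYP-D3(BJ)/def2-SVP in the gas phase proved 13.7 kcal/mol too high.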